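Student: What has to happen to the bonds in `[CH:1]#[N+:6][NH-:3].C/[N:7]=[CH:5]/CC(F)(F)F>>C[N:7]1[CH:1]=[N:6][NH:3][C@H:5]1CC(F)(F)F`?

Tutor: Two bonds have to be made: C1-N7 and N3-C5. No bond is lost outright. As drawn, C1-N6 goes from triple to double, and N7-C5 drops to a single bond.

Let us read the two molecules slowly. On the left stands `[CH:1]#[N+:6][NH-:3]`: C1 carries a hydrogen and is tied by a triple bond to N6, and N6 is tied to N3, which also carries a hydrogen. N6 bears the positive formal charge and N3 the negative one. Its partner is `C/[N:7]=[CH:5]/CC(F)(F)F`, with a double bond between N7 and C5. N7 carries a methyl group, and C5 carries a methylene group with the trifluoromethyl group on it.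

Now pair up the atoms. C1 and N3 are the two ends of a chain of three atoms, and N7 and C5 are the two ends of a double bond. C1 goes to N7, and N3 goes to C5. That gives `C[N:7]1[CH:1]=[N:6][NH:3][C@H:5]1CC(F)(F)F`, a ring of five atoms: C1, N6, N3, C5 and N7. In it N6 and N3 bear no formal charge.

As drawn, from left to right, this step is a 1,3-dipolar cycloaddition of a nitrile imine to an imine.

Two conventions come in here, and then we can walk the path. The level is B3LYP-D3(BJ)/def2-SVP in the gas phase and the energies are given in electronic energy, unless something else is named; a barrier is counted from the complex of the two partners. The charges are IAO charges and the bond orders are of Wiberg's kind, in the IAO basis.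

Now go along the path from the reactant end. Where does the transition state lie? The transition state lies at 19% of the stretch of the path in which the bonds change. How high does it stand? The climb comes out as a 9.2 kcal/mol barrier in electronic energy above the complex of the two partners at B3LYP-D3(BJ)/def2-SVP in the gas phase. Beside it stands a 10.1 kcal/mol barrier in electronic energy above the complex of the two partners at ωB97M-V/def2-TZVP//B3LYP-D3(BJ)/def2-SVP in the gas phase.

Which of the two new bonds has come further at the transition state? C1-N7 is further along than N3-C5 at the transition state. Do the two new bonds change together or one after the other? Along the path C1-N7 changes before N3-C5. In numbers, C1-N7 reaches half of its change at 28% of the stretch of the path in which the bonds change, and N3-C5 reaches half of its change at 71% of that stretch. The path runs in two stages through a single transition state, with no minimum between them.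

Keep your eye on C1-N7 and N3-C5 now. At 50% of the stretch of the path in which the bonds change the electronic energy at B3LYP-D3(BJ)/def2-SVP in the gas phase is 11.3 kcal/mol below the complex of the two partners, with C1-N7 at 1.43 Å (bond order 1.03), N3-C5 at 2.49 Å (0.29). Stay with N3 and C5. At 98% of that stretch the energy is -38.4 kcal/mol, with C1-N7 at 1.42 Å (bond order 1.05), N3-C5 at 1.58 Å (0.92).

The point at 98% of that stretch is not the path's end: its energy stands 13.5 kcal/mol above the minimum at the product end of the path. The step has a -51.9 kcal/mol reaction energy in electronic energy between the minima at the two ends of the path at B3LYP-D3(BJ)/def2-SVP in the gas phase.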